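The step under study is this one: `[Au+:5]<-1(<-[C:3]2N(c3c(cccc3C)C)C=CN2c2c(cccc2C)C)<-[C:6](#[C:2]1c1c(c(NC(c2c(oc(-c3cccs3)cc2NO)=O)=[O:7])ccc1)[NH2:1])C>>[Au:5]([C:2]1=[C:6]([NH2+:1]c2c(NC(c3c(=O)oc(cc3NO)-c3sccc3)=[O:7])cccc12)C)<-[C:3]1N(C=CN1c1c(cccc1C)C)c1c(C)cccc1C`. Start at the thienyl end of the left-hand substituent. The thienyl ring sits on a pyranone ring, which also carries a hydroxyamino group and, on its next carbon along, an amide whose carbonyl oxygen is O7. The amide nitrogen sits on a benzene ring. The neighbouring ring carbon carries the amine N1, with H1 on it, and the carbon after that carries the alkyne C2-C6. C2 is the alkyne carbon on the ring, and C6 bears a methyl group. The alkyne is held side-on by Au5, the metal at the end of this walk.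

The step is the attack of an ortho heteroatom on an aryl alkyne bound to gold. The ligands of Au5 at the start include a dixylyl imidazolylidene carbene, and C3 is its carbene carbon. Energies and structures were computed with OrbMol v2, which is a neural network potential. The system is a cation with one charge, treated without a counterion. In the start drawing the plus sign stands on Au5, and in the end drawing it stands on N1.

As the drawing has it, C6-N1 forms while Au5-C6 breaks. The new ring is an indole, with N1, C6, C2 and two carbons of the benzene ring in its five-atom rim. Au5 stays on C2, C3 stays on Au5, and the methyl group stays on C6.

The drawing leaves several questions open. How far apart are C6 and N1 at the top of the step? How does the metal slide from its side-on hold onto C2 alone? Does H1 come near O7 along the way? And what does the step cost?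

C6-N1 is 2.34 Å at the transition state and 1.50 Å in the product form. In the reactant form Au5-C6 is 2.23 Å, at the transition state 2.61 Å, in the product form 3.06 Å. In the reactant form Au5-C2 is 2.22 Å, at the saddle point 2.09 Å, in the product form 2.04 Å. The angle Au5-C2-C6 moves from 74° through 100° in the transition structure to 129°. C2-C6 moves from 1.23 Å through 1.25 Å in the transition state to 1.34 Å. At the saddle point the angle C3-Au5-C2 is 178°, in the product form 176°. The contact H1···O7 is 2.7 Å in the reactant form, 1.9 Å at the saddle and 1.7 Å in the product form.

OrbMol v2 imitates ωB97M-V/def2-TZVPD; a small network taught at this level on similar steps corrected the electronic energies. Zero-point energy is left out of the electronic energies. Barriers count from the starting minimum, in gas-phase electronic energy. The step passes over an 8.9 kcal/mol barrier. The barrier is that of one starting conformer. The step ends 18.7 kcal/mol below its start, and the product form faces a return barrier of 27.6 kcal/mol. This is a single step of the cycle, from a complex treated as already formed.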